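Start with what sits on the reacting atoms. In `C/[N+:3]([CH2-:7])=[CH:4]\C`, N3 carries a methyl group and the formal positive charge, and it is bonded to two further carbons. One is C7, a methylene end with the formal negative charge and two hydrogens. The other is C4, joined to N3 by the drawn double bond and bearing a methyl group and one hydrogen. In `C[C:8]#[C:1]c1ccoc1`, the triple bond runs between C8, which bears a methyl group, and C1, which bears a furan ring. The whole step as drawn: `C/[N+:3]([CH2-:7])=[CH:4]\C.C[C:8]#[C:1]c1ccoc1>>C[N:3]1[CH2:7][C:1](c2ccoc2)=[C:8](C)[C@@H:4]1C`. As drawn, from left to right, this step is a 1,3-dipolar cycloaddition of an azomethine ylide to an alkyne.

Reading across the arrow, two bonds form, C4-C8 and C7-C1, so C7 and C4 end up tied to the two carbons of the old triple bond. The drawn product holds a new ring of five atoms. Its ring path runs N3, C7, C1, C8, C4 and back to N3. C4-N3 drops to a single bond. C8-C1 is drawn triple on the left and double on the right. The methyl-bearing C8 ends up next to the methyl-bearing C4, and the furan-bearing C1 next to C7. The furan ring itself is drawn alike on both sides.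

Open points: how high is the barrier, where on the path does the transition state lie, and do C4-C8 and C7-C1 change together or one after the other?

Conventions for all numbers below: the setting, unless another is named: electronic energy, B3LYP-D3(BJ)/def2-SVP, the gas phase, with a barrier measured from the complex of the two partners. Bond orders are Wiberg bond orders in the IAO basis.

Where does the transition state lie? The transition state lies at 30% of the stretch of the path in which the bonds change. The atoms to look at are C4 with C8 and C7 with C1. Once 30% of the stretch of the path in which the bonds change lies behind, the electronic energy at B3LYP-D3(BJ)/def2-SVP in the gas phase has come to 5.5 kcal/mol above the complex of the two partners; C4-C8 measures 2.52 Å (bond order 0.19), C7-C1 measures 2.57 Å (0.17).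

How high is the barrier? The calculation finds a 5.5 kcal/mol barrier above the complex of the two partners, in electronic energy at B3LYP-D3(BJ)/def2-SVP in the gas phase. Beside it stands a 6.1 kcal/mol barrier above the complex of the two partners, in electronic energy at ωB97M-V/def2-TZVP//B3LYP-D3(BJ)/def2-SVP in the gas phase.

How far have the two forming bonds come at the transition state? Early or late is judged here by the bond orders: on average the two forming bonds have come 18% of their way at the transition state (early under 40%, late over 60%), which makes it early; the place on the way, in per cent of the stretch, is a second measure. And which of C4-C8 and C7-C1 has come further there? C4-C8 and C7-C1 are about equally far along at the transition state.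

Do the two bonds change together or one after the other? Along the path C4-C8 and C7-C1 change together. C4-C8 has made half of its change by 54% of the stretch of the path in which the bonds change, and C7-C1 has made half of its change by 57% of that stretch. Along the path the bonds change in one stage.

Back to C4-C8 and C7-C1 at the next stop. Once 97% of the stretch of the path in which the bonds change lies behind, the electronic energy at B3LYP-D3(BJ)/def2-SVP in the gas phase has come to 51.4 kcal/mol below the complex of the two partners; C4-C8 measures 1.67 Å (bond order 0.92), C7-C1 measures 1.62 Å (0.93). Still to come: from the point at 97% of that stretch the energy has 22.9 kcal/mol yet to fall to the minimum at the product end of the path. The calculation gives a reaction energy of -74.3 kcal/mol between the minima at the two ends of the path, in electronic energy at B3LYP-D3(BJ)/def2-SVP in the gas phase.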